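Start with what you can read off the drawing: `C/[N+:3]([CH2-:1])=[CH:2]\c1ccc(F)cc1.OC[C:7]#[CH:4]>>C[N:3]1[CH2:1][C:7](CO)=[CH:4][C@H:2]1c1ccc(F)cc1`. On the one side, C2 carries a fluorophenyl ring, C1 is a bare methylene end, and N3 between them bears a methyl group. On the other side, C4 carries a hydrogen and C7 carries the hydroxymethyl group. Two bonds form, C2-C4 and C1-C7, and a five-membered ring closes. Now swap one thing: put chlorine on C7, and you have the partner `[CH:4]#[C:7]Cl`. Where does the change sit? On C7 itself, an atom that gains a bond.

What would you say from these structures alone? A forecaster reasoned that chlorine would withdraw electron density from the triple bond and lower the alkyne's acceptor orbital. The hydroxymethyl group should do little to activate the alkyne. The forecaster concluded that the chloro member would have the lower barrier, and it guessed a definite size for the gap.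

The setting, unless another is named: electronic energy, ωB97M-V/def2-TZVP//B3LYP-D3(BJ)/def2-SVP, the gas phase, with a barrier measured from the separated molecules. On the order of the two members, the blind forecast that the chloro member would have the lower barrier does not hold: the barrier in electronic energy above the separated molecules at ωB97M-V/def2-TZVP//B3LYP-D3(BJ)/def2-SVP in the gas phase for the chloro member, -1.6 kcal/mol, is higher than that for the hydroxymethyl member, -3.1 kcal/mol. The blind forecast of 3.0 kcal/mol for the gap by which the chloro member would lie below the other, both barriers taken in electronic energy above the separated molecules at ωB97M-V/def2-TZVP//B3LYP-D3(BJ)/def2-SVP in the gas phase, came out 4.5 kcal/mol too large. Side by side in the calculation, the barrier in electronic energy above the separated molecules at ωB97M-V/def2-TZVP//B3LYP-D3(BJ)/def2-SVP in the gas phase of the hydroxymethyl member lies 1.5 kcal/mol below that of the chloro member.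

What do the two transition states look like? By bond order is meant the Wiberg bond order in the IAO basis, by charge the IAO charge, at B3LYP-D3(BJ)/def2-SVP. The transition state is early in both members. The group sits on C7. The bond to look at next is C1-C7, and beside it the charges on the other reacting carbons. The two members are about the same in the C1-C7 distance, the charge on C2, the charge on C1 and the charge on C4, all at the transition state. What about the charge on C7 itself? The charge on C7 at the transition state of the hydroxymethyl member, -0.08 e, is more positive than that at the transition state of the chloro member, -0.13 e. Then turn to the other new bond, C2-C4. C2-C4 at the transition state of the hydroxymethyl member, 2.48 Å, is shorter than that bond at the transition state of the chloro member, 2.62 Å.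

Now take each member on its own, bond against bond. C2-C4 at the transition state of the hydroxymethyl member, 2.48 Å, and C1-C7, 2.49 Å, are about the same, and at the transition state of the hydroxymethyl member, C1-C7 and C2-C4 are about equally far along. For the chloro member, C2-C4 at the transition state of the chloro member, 2.62 Å, is longer than C1-C7, 2.51 Å, and C1-C7 and C2-C4 are about equally far along at the transition state of the chloro member.

Where does the step end? The reaction energy in electronic energy between the separate, relaxed molecules of the two sides at ωB97M-V/def2-TZVP//B3LYP-D3(BJ)/def2-SVP in the gas phase for the hydroxymethyl member, -91.0 kcal/mol, is higher than that for the chloro member, -97.3 kcal/mol.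

Does the C2-C4 distance at the transition state go along with the barrier in this pair?

In this pair the lower barrier in electronic energy above the separated molecules at ωB97M-V/def2-TZVP//B3LYP-D3(BJ)/def2-SVP in the gas phase goes with the shorter C2-C4 distance at the transition state.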